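`CC[C:3]#[N+:7][CH2-:1].N#CC[CH:4]=[CH2:6]`

When one group on C4 is exchanged for another, what happens to the barrier of this ring closure, and what can be seen at the transition state beside it?

The cyanomethyl member is drawn as `CC[C:3]#[N+:7][CH2-:1].N#CC[CH:4]=[CH2:6]>>CC[C:3]1=[N:7][CH2:1][CH2:6][C@@H:4]1CC#N`, and the methoxycarbonyloxy member as `CC[C:3]#[N+:7][CH2-:1].COC(=O)O[CH:4]=[CH2:6]>>CC[C:3]1=[N:7][CH2:1][CH2:6][C@@H:4]1OC(=O)OC`. Both start from the same partner, in which C3 is triple-bonded to N7 and N7 is joined to C1, with a positive formal charge on N7 and a negative one on C1. The other partner is an alkene with C4 doubly bonded to C6, and here the two members part. C4 bears the cyanomethyl group in one, attached through a carbon, and the methoxycarbonyloxy group in the other, attached through an oxygen. Two bonds form, C3-C4 and C1-C6, while C3-N7 drops to a double bond and C4-C6 drops to a single bond. The drawn product holds a five-membered ring. The exchanged group therefore sits directly on an atom that gains a bond.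

A careful reader asks for three things here and takes none of them on trust. How high is the barrier in each member? How far has each new bond come at each transition state? What charge sits on the atoms of the alkene?

The energy comes first. Unless the sentence names something else, read every energy as electronic energy at ωB97M-V/def2-TZVP on geometries from B3LYP-D3(BJ)/def2-SVP in the gas phase and every barrier as measured from the separated molecules. For the exchange of the group on C4, going from the cyanomethyl member to the methoxycarbonyloxy member raises the barrier in electronic energy above the separated molecules at ωB97M-V/def2-TZVP//B3LYP-D3(BJ)/def2-SVP in the gas phase by 1.5 kcal/mol, from 3.1 kcal/mol to 4.6 kcal/mol.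

A barrier is one number for a whole pair of molecules, and it names no atom. The structures at the saddle points have to be examined next. Bond orders are Wiberg bond orders in the IAO basis and charges are IAO charges, at B3LYP-D3(BJ)/def2-SVP. C3-C4 is the new bond at the exchanged group, and C1-C6 is the new bond at the other alkene carbon. Has one of them run ahead of its partner in either member? At the transition state of the cyanomethyl member, C1-C6 and C3-C4 are about equally far along, and C1-C6 and C3-C4 are about equally far along at the transition state of the methoxycarbonyloxy member. And where on the path do these saddle points stand? The transition state is early in both members.

Now the atom that carries the group: what charge does C4 hold in each member? The charge on C4 at the transition state of the methoxycarbonyloxy member, 0.03 e, is more positive than that at the transition state of the cyanomethyl member, -0.15 e. And its alkene neighbour, C6? The charge on C6 at the transition state of the cyanomethyl member, -0.32 e, is more positive than that at the transition state of the methoxycarbonyloxy member, -0.35 e. What about the remaining measures of the saddle points? The two members are about the same in the mean share of their change in bond order that the two forming bonds have made, the charge on C3, the charge on C1 and the synchronicity, all at the transition state.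

Where does the step end, once the ring is closed? The reaction energy in electronic energy between the separate, relaxed molecules of the two sides at ωB97M-V/def2-TZVP//B3LYP-D3(BJ)/def2-SVP in the gas phase for the cyanomethyl member, -78.3 kcal/mol, and that for the methoxycarbonyloxy member, -78.6 kcal/mol, are about the same.

One last check remains for a sceptic: what do the barriers look like with the method that supplied the geometries? The barrier in electronic energy above the separated molecules at B3LYP-D3(BJ)/def2-SVP in the gas phase for the methoxycarbonyloxy member, 1.5 kcal/mol, is higher than that for the cyanomethyl member, 0.4 kcal/mol.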